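`COC(=O)[N-:2][N+:7](C)=[CH2:1].c1cc([C:9]#[CH:6])ccn1>>COC(=O)[N:2]1[N:7](C)[CH2:1][CH:6]=[C:9]1c1ccncc1`

`COC(=O)[N-:2][N+:7](C)=[CH2:1].N#CC[C:9]#[CH:6]>>COC(=O)[N:2]1[N:7](C)[CH2:1][CH:6]=[C:9]1CC#N`

The pair shown is made of two reactions of a single class: from left to right as drawn, a 1,3-dipolar cycloaddition of an azomethine imine to an alkyne each time.

The single change between the two reactions is the group on C9: the 4-pyridyl member carries a 4-pyridyl group there, the cyanomethyl member a cyanomethyl group. On the left-hand side of each reaction stand two separate molecules. One is the azomethine imine, common to both members: N2 bears a formal negative charge and a methoxycarbonyl group, while N7 bears a formal positive charge and a methyl group and is double-bonded to the methylene carbon C1. The other is a terminal alkyne, with C9 triply bonded to C6 and a hydrogen on C6. On the right-hand side stands one molecule, which holds a five-membered ring. The atoms of that ring are N2, N7, C1, C6 and C9. Two bonds are new on the right-hand side: C1-C6 and N2-C9. C1-N7 drops to a single bond. C6-C9, a triple bond on the left-hand side, is a double bond on the right-hand side. The formal charges on N2 and N7 are gone. No pair of atoms bonded on the left-hand side is unbonded on the right-hand side. The changed group sits directly on C9, an atom whose bonds change, on both sides of each reaction: at the alkyne carbon on the left-hand side, and at the ring carbon bonded to N2 on the right-hand side. In the 4-pyridyl member, the atom attached to C9 is a carbon of the pyridine ring. In the cyanomethyl member, it is a methylene carbon, and the cyano group stands on that methylene carbon.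

Two reaction energies within 1.0 kcal/mol of each other are too close to call; otherwise the more negative one is named as the lower; the same structures, optimised at B3LYP-D3(BJ)/def2-SVP, are used for both kinds of energy, and the harmonic frequencies come from that level; only the kind of energy changes; level and medium stay B3LYP-D3(BJ)/def2-SVP and the gas phase; both reaction energies are defined alike: the difference between the separate, relaxed molecules of the two sides, with the left-hand side subtracted; in the free energies the temperature is 298.15 K and each molecule is an ideal gas at 1 atm; a product that is one molecule has less free motion than the two reactants had, and only the free energy counts that loss of entropy. In electronic energy, -66.7 kcal/mol is computed as the reaction energy of the 4-pyridyl member, -72.5 kcal/mol as that of the cyanomethyl member; the cyanomethyl member's reaction energy is the lower of the two, by 5.8 kcal/mol. In free energy the reaction energy of the 4-pyridyl member is -49.1 kcal/mol and that of the cyanomethyl member -54.6 kcal/mol; the difference comes to 5.5 kcal/mol, and the lower value belongs to the cyanomethyl member. On paper, the cyanomethyl member's reaction forwards and the 4-pyridyl member's backwards add up to an exchange, whose energy is the cyanomethyl member's reaction energy less the 4-pyridyl member's. The 4-pyridyl member's reaction energy shifts by +17.6 kcal/mol between electronic energy and free energy; the cyanomethyl member's shifts by +17.9 kcal/mol: the difference goes from -5.8 kcal/mol to -5.5 kcal/mol, a change of 0.3 kcal/mol. Within the class (79 counted pairs from 92 reactions), signs aside, the median is 17.6 kcal/mol for a reaction energy's shift and 0.7 kcal/mol for a difference's change, and 1.1 kcal/mol bounds the change in eight pairs out of ten; a lower member is named in electronic energy in 55 pairs; in free energy that member stays lower in 54, gives way in none, and the call is too close in 1; this pair was itself counted. If the pair is a new one of this class, carry the difference in electronic energy over unchanged; eight times out of ten the difference in free energy lies within 1.1 kcal/mol of that; of the 55 ranked pairs the ranking survives in 54; single reaction energies are shifted at least twice as much, 17.6 kcal/mol against 0.7 kcal/mol in the median; the counts compare one setting with the other and give no verdict on the harmonic treatment. This pair's own difference changes by 0.3 kcal/mol between the two settings, within the rule's 1.1 kcal/mol; and the cyanomethyl member keeps the lower reaction energy from electronic energy to free energy.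

How often such an estimate holds was counted on some computed cases of the class; for further cases it may hold less often.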